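`C[n:3]1[n:5][c:1](-c2c(F)c(F)c(F)c(F)c2F)[o:8][c:7]1=O`

A methyl group sits on N3 and a pentafluorophenyl group sits on C1 in the reaction as drawn: `C[n:3]1[n:5][c:1](-c2c(F)c(F)c(F)c(F)c2F)[o:8][c:7]1=O>>C[N-:3][N+:5]#[C:1]c1c(F)c(F)c(F)c(F)c1F.O=[C:7]=[O:8]`. The step drawn here, read from left to right, is a loss of carbon dioxide from a 1,3,4-oxadiazol-2(3H)-one to a nitrile imine. The reactant, `C[n:3]1[n:5][c:1](-c2c(F)c(F)c(F)c(F)c2F)[o:8][c:7]1=O`, carries a five-membered ring made up of C1, N5, N3, C7 and O8. Going round it, C1 is bonded to N5, N5 to N3, N3 to C7, C7 to O8, and O8 back to C1. C1 carries the pentafluorophenyl group and has a double bond to N5. All five free positions of that benzene ring bear fluorine, so both carbons next to the one attached to C1 carry a fluorine atom. N3 has three neighbours: N5, C7 and the methyl carbon. C7 is a carbonyl carbon, with a double bond to an oxygen outside the ring and single bonds to N3 and O8. O8 is the ring oxygen, and it bears no substituent. No ring atom carries a hydrogen; the three hydrogens of the molecule all belong to the methyl group. Two bonds of the ring break in this step: C1-O8 and N3-C7. C7 and O8 leave the ring as a unit, taking the outer oxygen with them, and C7-O8 rises to a double bond, which gives carbon dioxide, `O=C=O`. The other three ring atoms stay joined as an open chain, `C[N-:3][N+:5]#[C:1]c1c(F)c(F)c(F)c(F)c1F`: C1-N5 rises to a triple bond, N5 bears a formal positive charge, and N3 bears a formal negative charge and keeps its methyl group. Counted from the reactant at its lowest located minimum: electronic energies, gas phase, geometries from B3LYP-D3(BJ)/def2-SVP throughout. The barrier of this step: 52.8 kcal/mol at B3LYP-D3(BJ)/def2-SVP; 49.7 kcal/mol at B3LYP-D3(BJ)/def2-TZVP; the move, -3.1 kcal/mol. Of its class 54 steps are computed alike: for them that move has a median of -2.6 kcal/mol, and eight of ten lie between -3.3 kcal/mol and -2.5 kcal/mol: this step lies inside that span. A next step of this class computed alike: its barrier at B3LYP-D3(BJ)/def2-SVP plus the class's median, give or take 0.7 kcal/mol, is what to expect at B3LYP-D3(BJ)/def2-TZVP: it held in eight of ten or more of these steps. For this step the sum is 50.2 kcal/mol and the barrier at B3LYP-D3(BJ)/def2-TZVP 49.7 kcal/mol: 0.5 kcal/mol apart, within the allowance; with nothing added the two barriers lie 3.1 kcal/mol apart; this step is itself among the 54 steps counted. On the same geometries the more reliable ωB97M-V/def2-TZVP gives this step a barrier of 59.5 kcal/mol.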